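Which bonds change in the step `C[C@:7]1(c2ccccc2F)[CH2:1][C:5](=O)[O:3]1>>C[C:7](c1ccccc1F)=[CH2:1].O=[C:5]=[O:3]`, read from left to right, and what stands on each side?

The step drawn here, read from left to right, is a loss of carbon dioxide from a beta-lactone ([2+2] cycloreversion to an alkene).

C7 bears a methyl group and a fluorophenyl group, whose fluorine stands on the ring carbon next to the one bonded to C7. C7 is also the stereocentre of the left side, drawn with a defined configuration. C1 is a methylene carbon, C5 is the carbonyl carbon of the lactone, and O3 is the ring oxygen. The left side is one molecule, `C[C@:7]1(c2ccccc2F)[CH2:1][C:5](=O)[O:3]1`, whose four-membered ring runs through C7, C1, C5 and O3.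

The right side holds two molecules. One is the alkene `[CH2:1]=[C:7](C)c1ccccc1F`, in which C1 is a terminal methylene carbon and C7 is no longer a stereocentre. The other is carbon dioxide, `O=[C:5]=[O:3]`, in which C5 stands between O3 and the former carbonyl oxygen.

Two bonds break: C1-C5 and C7-O3. C1-C7 rises to a double bond. O3-C5 rises to a double bond as well. No bond forms between atoms that are apart on the left side.

In this class one molecule becomes two; the level is B3LYP-D3(BJ)/def2-SVP in the gas phase, for geometries and harmonic frequencies too; each reaction energy is the difference between the separate, relaxed molecules of the two sides: what the product side has, less what the reactant side has; 298.15 K, every species an ideal gas at 1 atm. This step's reaction energy is -6.7 kcal/mol in electronic energy and -20.7 kcal/mol in free energy: a correction of -14.0 kcal/mol. The entropy term alone comes to -12.4 kcal/mol: two molecules move and turn freely where one did, and what was vibration is now free motion; the remaining -1.6 kcal/mol of the correction comes from zero-point energy and thermal enthalpy. Taking every class together, over 8,144 computed steps in which one molecule becomes two, none larger than 24 non-hydrogen atoms, the correction has a median of -15.1 kcal/mol, and four in five lie between -17.1 kcal/mol and -13.3 kcal/mol; so a step of no known class is estimated by its electronic reaction energy less 15.1 kcal/mol, with 2.0 kcal/mol as the margin. That margin comes from the steps counted, most of which lose a small molecule, and does not hold for every class: many steps that split a molecule take off about 18 kcal/mol. The 172 steps counted for this class have their median correction at -13.4 kcal/mol, and four in five of the corrections lie between -14.3 kcal/mol and -13.1 kcal/mol; the step told here stands inside that range. Knowing the class sharpens the estimate: take 13.4 kcal/mol off the electronic reaction energy of a further step to reach the one in free energy, margin 0.9 kcal/mol (how far that range reaches from its median); a margin here is on the correction alone, not on the reaction energy's own accuracy. On this step, by the count of molecules alone, -6.7 kcal/mol less 15.1 kcal/mol gives -21.8 kcal/mol, 1.1 kcal/mol from the computed -20.7 kcal/mol: inside the count's margin of 2.0 kcal/mol. By the class's rule the estimate is -6.7 kcal/mol less 13.4 kcal/mol, or -20.1 kcal/mol: a gap of 0.6 kcal/mol to the computed -20.7 kcal/mol, inside that rule's margin of 0.9 kcal/mol; of the two the class's rule lands nearer.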